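`C[C:7]1=[C:5](F)[CH2:9][C:6](=[O:4])[CH2:8]1`

A carbonyl group sits at C6, with a methylene group on either side of it, C8 and C9, in the reaction as drawn: `C[C:7]1=[C:5](F)[CH2:9][C:6](=[O:4])[CH2:8]1>>C[C:7]([C:5](F)=[CH2:9])=[CH2:8].[C-:6]#[O+:4]`.

As drawn, from left to right, this step is a cheletropic loss of carbon monoxide from a cyclic ketone to a diene.

What is each molecule? The reactant is a ring of five carbons that holds the ketone and one carbon-carbon double bond. That double bond joins C7, which bears a methyl group, to C5, which bears fluorine; C5 is also bonded to C9, and C7 to C8. The product side holds two molecules: the diene, a chain running C8, C7, C5, C9, and carbon monoxide, made up of C6 and O4.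

Which bonds are gone? C9-C6 breaks, and C8-C6 breaks.

Which bonds are new in kind? C9-C5 rises to a double bond, C7-C8 rises to a double bond, and C5-C7 drops to a single bond. C6-O4, double in the ketone, is triple in carbon monoxide, with a formal negative charge on C6 and a formal positive charge on O4.

Each reaction energy is taken between the separate, relaxed molecules of the two sides; the energies are electronic, in the gas phase; both levels are run on one set of geometries, from B3LYP-D3(BJ)/def2-SVP.

At B3LYP-D3(BJ)/def2-SVP this step's reaction energy is 28.2 kcal/mol; at B3LYP-D3(BJ)/def2-TZVP it is 22.0 kcal/mol; that is a shift of -6.2 kcal/mol.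

For this class (454 counted steps), the shift has a median of -6.3 kcal/mol, eight of ten from -6.9 kcal/mol to -5.6 kcal/mol; among those counted, this step lies inside that span.

As to a further step of the class, the estimate of the reaction energy at B3LYP-D3(BJ)/def2-TZVP is the value at B3LYP-D3(BJ)/def2-SVP less 6.3 kcal/mol; the margin is 0.7 kcal/mol, as far as that span reaches from the median; the margin tells how well the one level can stand in for the other in this class, not how accurate either is.

For this step the rule yields 28.2 kcal/mol less 6.3 kcal/mol, that is 21.9 kcal/mol, against 22.0 kcal/mol at B3LYP-D3(BJ)/def2-TZVP; 0.1 kcal/mol apart, inside the margin.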